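`CC(=O)O[C:8]1=[CH:5][CH2:7][N:2]=[N:6][CH2:4]1`

One substituent stands on the reacting atoms as drawn: an acetyloxy group, bound through its ester oxygen to C8, in `CC(=O)O[C:8]1=[CH:5][CH2:7][N:2]=[N:6][CH2:4]1>>CC(=O)O[C:8]([CH:5]=[CH2:7])=[CH2:4].[N:2]#[N:6]`. As drawn, from left to right, this step is a retro-Diels-Alder loss of dinitrogen from a 3,6-dihydropyridazine to a diene. The reactant holds a six-membered ring of four carbons and two nitrogens, running C8, C5, C7, N2, N6, C4 and back to C8. It has two double bonds in the ring, C5-C8 between carbons and N6-N2 between the two nitrogens. C5 carries one hydrogen. C7 and C4 are methylene carbons, and each is bonded to one ring nitrogen: C7 to N2, C4 to N6. C8 bears the acetyloxy group and carries no hydrogen; its ring neighbours are C4 and C5. The acetyl part, with its carbonyl and its methyl group, stands one oxygen away from C8, and every bond in it is drawn alike on both sides of the arrow.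

Two bonds break in this step, C7-N2 and C4-N6, and the ring opens at both. The two nitrogens leave as one molecule, `[N:2]#[N:6]`. N6-N2 rises to a triple bond. The four ring carbons remain in one open chain, the diene `[CH2:7]=[CH:5][C:8](=[CH2:4])OC(C)=O`, in the sequence C7, C5, C8, C4. C7-C5 rises to a double bond, C8-C4 rises to a double bond, and C5-C8 drops to a single bond. The acetyloxy group now stands on the inner carbon C8, and C7 and C4 are the two methylene ends of the diene.

Counted from the reactant at its lowest located minimum: electronic energies, gas phase, geometries from B3LYP-D3(BJ)/def2-SVP throughout. 10.3 kcal/mol at B3LYP-D3(BJ)/def2-SVP, 13.2 kcal/mol at ωB97M-V/def2-TZVP: this step's barrier moves by +2.9 kcal/mol between the two. In its class, 326 steps computed alike, the same change comes to +3.3 kcal/mol in the median and to between +2.5 kcal/mol and +4.4 kcal/mol in eight of ten: this step lies inside that span. The barrier at B3LYP-D3(BJ)/def2-SVP with the class's median added came within 1.1 kcal/mol of the barrier at ωB97M-V/def2-TZVP in eight of ten or more of these steps: allow for as much on a next step of the class. For this step too the sum came within the allowance: 13.6 kcal/mol, 0.4 kcal/mol from its barrier at ωB97M-V/def2-TZVP.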